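We begin with the drawing, `FC(F)(F)[C@H:7]([CH2:5][CH:2]=[CH2:8])[C:3](C(F)(F)F)=[CH2:9]>>FC(F)(F)/[CH:7]=[C:3](/C(F)(F)F)[CH2:9][CH2:8][CH:2]=[CH2:5]`, and with what sits on the reacting atoms. C7 carries a trifluoromethyl group and a hydrogen, its neighbour C3 carries another trifluoromethyl group, C5 is a methylene, and C8 and C9 are the methylene ends of the two double bonds. Reading across the arrow, C8-C9 forms, C5-C7 breaks, C2-C5 rises to a double bond, C7-C3 rises to a double bond, C8-C2 drops to a single bond and C3-C9 drops to a single bond. As drawn, from left to right, this step is a Cope rearrangement. At the saddle point these reacting atoms form a ring of six, and its shape is a chair.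

How high should this climb be from the structures alone? The forecaster reasoned that the trifluoromethyl group on C7 would stabilize the terminus whose bond breaks. It thought the two trifluoromethyl groups on adjacent carbons would press on each other in the reactant, and that flattening C7 would relieve this by the transition state. It concluded that the barrier should lie below that of the unsubstituted parent. The forecaster expected the product to lie beneath the reactant. It reasoned that moving both groups onto a planar alkene should favour the product, and that a more substituted alkene should do the same.

What follows is electronic energy at ωB97M-V/def2-TZVP on geometries from B3LYP-D3(BJ)/def2-SVP in the gas phase, with each barrier counted from the reactant at its lowest located minimum, wherever nothing else is named. The climb comes out as a 33.9 kcal/mol barrier above the reactant at its lowest located minimum, in electronic energy at ωB97M-V/def2-TZVP//B3LYP-D3(BJ)/def2-SVP in the gas phase. Concerning that climb, the blind forecast of 29.0 kcal/mol for the barrier in electronic energy above the reactant at its lowest located minimum at ωB97M-V/def2-TZVP//B3LYP-D3(BJ)/def2-SVP in the gas phase was 4.9 kcal/mol too low. Counting from the reactant end of the path, we write down a 33.9 kcal/mol barrier above the minimum at the reactant end of the path, in electronic energy at ωB97M-V/def2-TZVP//B3LYP-D3(BJ)/def2-SVP in the gas phase.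

Now we keep the geometries and change the level. With the saddle point and the minima on both sides kept as optimised at B3LYP-D3(BJ)/def2-SVP, the barrier in electronic energy above the reactant at its lowest located minimum in the gas phase comes to 28.8 kcal/mol at B3LYP-D3(BJ)/def2-SVP, 27.9 kcal/mol at PBE0-D3(BJ)/def2-TZVP, 32.0 kcal/mol at ωB97X-D/def2-SVP and 33.9 kcal/mol at ωB97M-V/def2-TZVP. We take the shifts one at a time, and with B3LYP-D3(BJ)/def2-SVP as the reference, PBE0-D3(BJ)/def2-TZVP//B3LYP-D3(BJ)/def2-SVP moves the barrier, counted from the reactant at its lowest located minimum, by no more than 0.9 kcal/mol, in electronic energy in the gas phase: the two values count as about the same. Beside that, with B3LYP-D3(BJ)/def2-SVP as the reference, ωB97X-D/def2-SVP//B3LYP-D3(BJ)/def2-SVP gives a barrier, counted from the reactant at its lowest located minimum, that is 3.2 kcal/mol higher, in electronic energy in the gas phase.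

Where does the step lead? The step ends with a reaction energy that comes to 2.3 kcal/mol between the minima at the two ends of the path, in electronic energy at ωB97M-V/def2-TZVP//B3LYP-D3(BJ)/def2-SVP in the gas phase. We also have a reaction energy that comes to 2.3 kcal/mol between the reactant and the product, each at its lowest located minimum, in electronic energy at ωB97M-V/def2-TZVP//B3LYP-D3(BJ)/def2-SVP in the gas phase. The calculation adds a reaction energy that comes to 1.7 kcal/mol between the minima at the two ends of the path, in electronic energy at B3LYP-D3(BJ)/def2-SVP in the gas phase. The blind forecast of -8.0 kcal/mol for the reaction energy in electronic energy between the reactant and the product, each at its lowest located minimum at ωB97M-V/def2-TZVP//B3LYP-D3(BJ)/def2-SVP in the gas phase was 10.3 kcal/mol too low.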